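`COC(=O)Oc1cccc([C:8]#[N+:6][S-:1])c1.Br[C:3]#[CH:2]>>COC(=O)Oc1cccc(-[c:8]2[n:6][s:1][cH:2][c:3]2Br)c1`

`COC(=O)Oc1cccc([C:8]#[N+:6][S-:1])c1.Cl[C:3]#[CH:2]>>COC(=O)Oc1cccc(-[c:8]2[n:6][s:1][cH:2][c:3]2Cl)c1`

Taken from left to right as drawn, the one reaction is a 1,3-dipolar cycloaddition of a nitrile sulfide to an alkyne and so is the other.

Same in both: the left-hand side holds one and the same nitrile sulfide, a benzene ring with a methyl carbonate group on one carbon and, meta to it, the chain C8, N6, S1. C8 is triple-bonded to N6, N6 carries the positive formal charge and S1 the negative one. Its partner on the left is a two-carbon alkyne, C3 triple-bonded to C2, with a hydrogen on C2. In the bromo member C3 carries bromine; in the chloro member C3 carries chlorine.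

The right-hand side of each member is one molecule, with a new five-membered ring made of one sulfur, one nitrogen and three carbons. The formal charges of the left-hand side are gone there.

Bonds, once for both members: C8-C3 forms and S1-C2 forms. These two new bonds close the ring, which runs C8, N6, S1, C2, C3. Nothing drawn on the left is lost outright: C8-N6 and C3-C2, both triple on the left, stand as ring bonds on the right.

The one change between the members is the halogen. It sits directly on C3, an atom whose bonds change: on the left at one end of the triple bond, on the right on a ring carbon between C8 and C2.

Neither the kind of energy nor the medium changes: each number is an electronic reaction energy in the gas phase; lower means more negative or less positive, and a lower member is named only where the two differ by more than 1.0 kcal/mol; the structures of reactants and products were optimised once, at B3LYP-D3(BJ)/def2-SVP, and both levels use them; both reaction energies are defined alike: the difference between the separate, relaxed molecules of the two sides, with the left-hand side subtracted.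

At B3LYP/def2-SVP, -74.7 kcal/mol is computed as the reaction energy of the bromo member, -75.8 kcal/mol as that of the chloro member: a difference of 1.1 kcal/mol, and the chloro member lies lower.

At B3LYP-D3(BJ)/def2-SVP the reaction energy of the bromo member is -83.5 kcal/mol and that of the chloro member -84.3 kcal/mol, 0.8 kcal/mol from each other: no lower member is named.

The difference, the chloro member's reaction energy less the bromo member's, is what a formal exchange would cost or give: the chloro member's reaction forwards together with the bromo member's backwards.

The step from B3LYP/def2-SVP to B3LYP-D3(BJ)/def2-SVP changes the reaction energy of the bromo member by -8.8 kcal/mol and that of the chloro member by -8.5 kcal/mol; with its sign, the difference is -1.1 kcal/mol before and -0.8 kcal/mol after the change, 0.3 kcal/mol apart.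

From 281 reactions of this class 363 pairs were formed and counted: the median shift of a reaction energy is 8.2 kcal/mol in size, the median change of a difference 0.3 kcal/mol; eight in ten differences change by 0.9 kcal/mol or less; for the 216 pairs that can be ranked at B3LYP/def2-SVP, the ranking at B3LYP-D3(BJ)/def2-SVP is the same in 176, reversed in none and too close to call in 40; this pair was itself counted.

For one more pair from the class, take the difference at B3LYP-D3(BJ)/def2-SVP to be its value at B3LYP/def2-SVP: within 0.9 kcal/mol of that value eight times out of ten; in 176 of the 216 ranked pairs the lower member stays the same; the 0.3 kcal/mol of a difference compares with 8.2 kcal/mol for a reaction energy on its own: at least double; agreement between the two settings is counted; the accuracy of either level is a separate matter.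

This pair: a change of 0.3 kcal/mol in the difference, within the 0.9 kcal/mol that covers eight pairs in ten; the chloro member lies lower at B3LYP/def2-SVP, while at B3LYP-D3(BJ)/def2-SVP no lower member can be named.

How often such an estimate holds was counted on some computed cases of the class; for further cases it may hold less often.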